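`CC[CH:5]=[N+:2]=[N-:7].CS[C:6]#[C:1]C`

How do these two molecules close their ring, and what does the climb cost?

Look at the ring of five atoms in the product, C5, N2, N7, C1 and C6, and at the reaction that makes it: `CC[CH:5]=[N+:2]=[N-:7].CS[C:6]#[C:1]C>>CC[C@H:5]1[N:2]=[N:7][C:1](C)=[C:6]1SC`. As drawn, from left to right, this step is a 1,3-dipolar cycloaddition of a diazo compound to an alkyne. Partner A is `CC[CH:5]=[N+:2]=[N-:7]`, which bears N2, C5 and N7, and partner B is `C[C:1]#[C:6]SC`, which bears C1 and C6.

Read the drawing atom by atom. C5 carries an ethyl group and a hydrogen, C1 a methyl group, and C6 a sulfur with its own methyl group. Two bonds form, C5-C6 and N7-C1, and they join the ends of partner A to the two alkyne carbons of partner B. C5-N2 drops to a single bond, and the triple bond C6-C1 ends as a double bond.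

Now take the orbitals of the two partners. Which HOMO faces which LUMO across the narrower gap? The gap from the HOMO of partner A to the LUMO of partner B at B3LYP-D3(BJ)/def2-SVP, 5.9 eV, is larger than the gap from the HOMO of partner B to the LUMO of partner A at B3LYP-D3(BJ)/def2-SVP, 4.6 eV. Does an intermediate lie between the two sides, or do the new bonds close in one passage? The path runs in one stage.

How long are the new bonds at the saddle point? The optimised structure has C5-C6 at 2.30 Å and N7-C1 at 2.31 Å at the transition state. For scale, the finished ring has C5-C6 at 1.51 Å at the product end of the path and N7-C1 at 1.43 Å.

How far has each bond come? The charges are IAO charges and the bond orders are of Wiberg's kind, in the IAO basis, at B3LYP-D3(BJ)/def2-SVP. The bond order of C5-C6 at the transition state, 0.27, and that of N7-C1, 0.24, are about the same. The three bonds inherited from the partners show C5-N2 with a bond order of 1.32 at the transition state, C6-C1 with a bond order of 2.45 and N2-N7 with a bond order of 2.28. Where between the two sides does this saddle point lie? On average the two forming bonds stand at 25% of their change in bond order, and the transition state is early.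

Now the height of the pass. What follows is electronic energy at PBE0-D3(BJ)/def2-SVP on geometries from B3LYP-D3(BJ)/def2-SVP in the gas phase, with each barrier counted from the separated molecules, wherever nothing else is named. The calculation gives a barrier of 9.1 kcal/mol at PBE0-D3(BJ)/def2-SVP//B3LYP-D3(BJ)/def2-SVP in the gas phase, in electronic energy, above the separated molecules. And where does the step end? The computed balance of the whole step is a -66.5 kcal/mol reaction energy at PBE0-D3(BJ)/def2-SVP//B3LYP-D3(BJ)/def2-SVP in the gas phase, in electronic energy, between the separate, relaxed molecules of the two sides. On the same geometries the more reliable ωB97M-V/def2-TZVP gives this step a barrier of 13.2 kcal/mol and a reaction energy of -60.4 kcal/mol.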